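Two molecules, one pair of new bonds to make, two ways to make it. Both paths start from the same structures: the nitrile oxide `FC(F)(F)[C:8]#[N+:5][O-:1]` and the cyclopentene `c1coc([C:4]2=[CH:9]CCC2)n1`. I read the first one. C8 carries the trifluoromethyl group and stands at one end of the chain C8, N5, O1. O1 stands at the other end and bears the formal negative charge. N5 bears the formal positive charge. Now the second one. C4 and C9 share the ring double bond. C4 bears the oxazole ring and no hydrogen. C9 bears one hydrogen.

The chain has two ends and the double bond has two carbons, so two pairings exist. Path 1 pairs C8 with C9 and O1 with C4: `FC(F)(F)[C:8]#[N+:5][O-:1].c1coc([C:4]2=[CH:9]CCC2)n1>>FC(F)(F)[C:8]1=[N:5][O:1][C@:4]2(c3ncco3)CCC[C@H:9]12`. Path 2 pairs C8 with C4 and O1 with C9: `FC(F)(F)[C:8]#[N+:5][O-:1].c1coc([C:4]2=[CH:9]CCC2)n1>>FC(F)(F)[C:8]1=[N:5][O:1][C@H:9]2CCC[C@@:4]12c1ncco1`. The fork is one matter of placement: does O1 land on C4, beside the oxazole ring, or on C9?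

The rest of the change is common ground. On both paths C4-C9 drops to a single bond. C8-N5 is drawn triple in the nitrile oxide and double in each product. Each product has a new five-membered ring fused to the old carbocycle along C4-C9. At each transition state the reacting atoms form a ring of five atoms: C8, N5, O1, C4 and C9.

So I have three open questions. How far has each new bond come at its saddle point? How high does each saddle point stand? What differs between the two at the atoms?

I need a scale for the bonds and atoms: the bond orders are of Wiberg's kind, in the IAO basis and the charges are IAO charges, at B3LYP-D3(BJ)/def2-SVP. I take path 1 now. C8-C9 has covered 29% of the way to its product bond order at the transition state of path 1, and O1-C4 has covered 14% of the way to its product bond order. I turn to path 2, with its swapped pairing. C8-C4 has covered 28% of the way to its product bond order at the transition state of path 2, and O1-C9 has covered 24% of the way to its product bond order. Where on the way do the two saddle points lie? The transition state is early in both paths.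

Now the heights. What follows is electronic energy at ωB97M-V/def2-TZVP on geometries from B3LYP-D3(BJ)/def2-SVP in the gas phase, with each barrier counted from the separated molecules, wherever nothing else is named. I set the two saddle points side by side. Going from path 2 to path 1 lowers the barrier in electronic energy above the separated molecules at ωB97M-V/def2-TZVP//B3LYP-D3(BJ)/def2-SVP in the gas phase by 2.3 kcal/mol, from 11.7 kcal/mol to 9.4 kcal/mol. Path 1 is favoured over path 2, of the paths computed.

What about the two products, with O1 on C4 in one and on C9 in the other? The reaction energy in electronic energy between the separate, relaxed molecules of the two sides at ωB97M-V/def2-TZVP//B3LYP-D3(BJ)/def2-SVP in the gas phase on path 2, -55.6 kcal/mol, and that on path 1, -56.4 kcal/mol, are about the same.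

Next I go through the saddle points atom by atom. C8 carries the trifluoromethyl group on both paths, and I ask about it next. The charge on C8 at the transition state of path 2, -0.06 e, and that at the transition state of path 1, -0.05 e, are about the same. Now O1 and the two ring carbons of the old double bond. In the structure of path 1 I read -0.30 e on O1 at the transition state of path 1, 0.01 e on C4 and -0.13 e on C9. The saddle point of path 2 shows -0.28 e on O1 at the transition state of path 2, -0.03 e on C4 and -0.07 e on C9.

One pair of barriers remains to read, from the method that gave the geometries. The barrier in electronic energy above the separated molecules at B3LYP-D3(BJ)/def2-SVP in the gas phase on path 1, 3.0 kcal/mol, is lower than that on path 2, 6.6 kcal/mol.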